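`CC(=O)[CH:4]=[N+:2]=[N-:9].C[C:8]#[C:6]CO`

Today you look at one position, C4, the carbon of the diazo compound, and at the four groups tried on it: acetyl, methyl, phenyl and hydrogen. Here is the acetyl case as drawn: `CC(=O)[CH:4]=[N+:2]=[N-:9].C[C:8]#[C:6]CO>>CC(=O)[C@H:4]1[N:2]=[N:9][C:6](CO)=[C:8]1C`. The other three diazo partners are `CC=[N+]=[N-]`, `[N-]=[N+]=Cc1ccccc1` and `C=[N+]=[N-]`, and each of them meets the same alkyne, `CC#CCO`.

What do all four members share? Read the labels across the drawing. C4 joins C8, and N9 joins C6, so two bonds form, C4-C8 and N9-C6. C4-N2 drops to a single bond, and C6-C8 drops from a triple to a double bond. The new ring in the product holds C4, N2, N9, C6 and C8, and at the transition state the reacting atoms form a ring of five atoms in every member. On the alkyne side, C8 carries a methyl group of its own, and C6 carries a carbon with a hydroxyl group on it. These stay the same throughout.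

Where, then, does the variation sit? Directly on C4, at one end of a new bond. Now sort the members by what you can see. Three of them put a carbon on C4 beside a single hydrogen: the acetyl member a carbonyl carbon, the phenyl member a ring carbon, the methyl member a saturated carbon. The hydrogen member has two hydrogens on C4, a methylene end, and that carbon stays a ring methylene in its product. The atoms that take up the new bonds are the same in all four.

Two questions stand open. How high is the climb for each member? And which other quantity changes from member to member along with it?

For the energies that come next, unless something else is named, barriers are counted from the separated molecules and given in electronic energy, in the gas phase, at ωB97M-V/def2-TZVP//B3LYP-D3(BJ)/def2-SVP. Begin with the acetyl and methyl groups: the barrier in electronic energy above the separated molecules at ωB97M-V/def2-TZVP//B3LYP-D3(BJ)/def2-SVP in the gas phase for the acetyl member, 18.8 kcal/mol, is higher than that for the methyl member, 15.2 kcal/mol. Now take the other pair, phenyl and hydrogen: the barrier in electronic energy above the separated molecules at ωB97M-V/def2-TZVP//B3LYP-D3(BJ)/def2-SVP in the gas phase for the hydrogen member, 17.8 kcal/mol, is higher than that for the phenyl member, 16.4 kcal/mol.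

What can you set beside these numbers? Start with the whole reaction, from the separate molecules to the ring. In rising order of the reaction energy in electronic energy between the separate, relaxed molecules of the two sides at ωB97M-V/def2-TZVP//B3LYP-D3(BJ)/def2-SVP in the gas phase: the methyl member, -59.7 kcal/mol; the hydrogen member, -57.4 kcal/mol; the phenyl member, -54.5 kcal/mol; the acetyl member, -50.3 kcal/mol. Does the reaction energy go along with the barrier in these four members? Among the four members, in four of the five pairs that differ in both, the lower barrier in electronic energy above the separated molecules at ωB97M-V/def2-TZVP//B3LYP-D3(BJ)/def2-SVP in the gas phase goes with the lower reaction energy between the separate, relaxed molecules of the two sides, in the other one with the higher.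

Now go to the transition state itself. For what comes next, the bond orders are of Wiberg's kind, in the IAO basis and the charges are IAO charges, at B3LYP-D3(BJ)/def2-SVP. How far along the way does that point stand? The transition state is early in all four members. And each new bond on its own? With the acetyl group on C4, C4-C8 has covered 29% of the way to its product bond order at the transition state of the acetyl member, and N9-C6 has covered 27% of the way to its product bond order. Put the methyl group there and you find that C4-C8 has covered 30% of the way to its product bond order at the transition state of the methyl member, and N9-C6 has covered 22% of the way to its product bond order.

One atom remains for you to inspect. C4 bears the varied group, and it is the carbon that meets C8. Here are its charges across the series: in rising order of the charge on C4 at the transition state: the hydrogen member, -0.28 e; the acetyl member, -0.17 e; the methyl member, -0.12 e, and the phenyl member, -0.12 e, about the same. Does the charge on C4 go along with the barrier in these four members? Among the four members, in every pair that differs in both, the lower barrier in electronic energy above the separated molecules at ωB97M-V/def2-TZVP//B3LYP-D3(BJ)/def2-SVP in the gas phase goes with the less negative charge on C4 at the transition state; in one further pair the barrier differs though that charge does not.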